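As a synthetic chemist I start with the drawing. At the reactant end of the path sits the carbonyl oxide `CC1(C2CC2)CC[C:8](=[O+:4][O-:2])[CH2:7]C1`. It is a six-membered carbon ring. One ring carbon holds a methyl group and a cyclopropyl group. Straight across the ring stands C8, and C8 carries a chain of two oxygens: O4, drawn double to C8 with a formal plus charge, then O2 at the end with a formal minus charge. Next to C8 in the ring is C7, a plain methylene carbon, and H7 is one of its two hydrogens.

The change as drawn is `CC1(C2CC2)CC[C:8](=[O+:4][O-:2])[CH2:7]C1>>C[C@]1(C2CC2)CC[C:8]([O:4][OH:2])=[CH:7]C1`.

The step drawn here, read from left to right, is a 1,4-shift of a hydrogen from the syn alkyl group of a carbonyl oxide to its end oxygen.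

Now read the two sides against each other. H7-O2 forms and H7-C7 breaks. C7-C8 rises to a double bond. C8-O4 drops to a single bond. On the right-hand side the formal charges are gone, O2 carries a hydrogen, and the ring holds an alkene with the oxygen chain still on C8. The methyl group and the cyclopropyl ring stay bonded to the same ring carbon on both sides.

To put numbers on this, two ground rules come in. The setting, unless another is named: electronic energy, B3LYP-D3(BJ)/def2-SVP, the gas phase, with a barrier measured from the minimum at the reactant end of the path. Also, by bond order is meant the Wiberg bond order in the IAO basis.

Watch H7, with its old partner C7 and its new partner O2: at 23% of the stretch of the path in which the bonds change, the electronic energy at B3LYP-D3(BJ)/def2-SVP in the gas phase is 9.7 kcal/mol above the minimum at the reactant end of the path, with H7-O2 at 1.69 Å (bond order 0.14), H7-C7 at 1.16 Å (0.75).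

Where does the transition state lie? 40% of the stretch of the path in which the bonds change lies before the transition state.

How high is it? The calculation gives a barrier of 14.9 kcal/mol at B3LYP-D3(BJ)/def2-SVP in the gas phase, in electronic energy, above the minimum at the reactant end of the path. Right beside that stands a barrier of 14.7 kcal/mol at ωB97M-V/def2-TZVP//B3LYP-D3(BJ)/def2-SVP in the gas phase, in electronic energy, above the minimum at the reactant end of the path.

How far have H7-O2 and H7-C7 come in bond order at the transition state? At the transition state the two forming and breaking bonds stand, on average, at 42% of their change in bond order; under 40% counts as early and over 60% as late, so it is central; the per cent of the stretch measures something else, the place on the way.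

The path has a single stage.

Now for the other side of the pass. The bonds to look at are H7-O2 and H7-C7 once more: at 96% of the stretch of the path in which the bonds change, the electronic energy at B3LYP-D3(BJ)/def2-SVP in the gas phase is 10.8 kcal/mol below the minimum at the reactant end of the path, with H7-O2 at 0.98 Å (bond order 0.80), H7-C7 at 2.01 Å (0.05).

From the point at 96% of that stretch the energy has 7.7 kcal/mol yet to fall to the minimum at the product end of the path. In the calculation the step has a -18.5 kcal/mol reaction energy at B3LYP-D3(BJ)/def2-SVP in the gas phase, in electronic energy, between the minima at the two ends of the path.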